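How close can a forecast made from the drawn structures alone come to the transition state and barrier of this step?

Let us begin with what the forecaster could see, and what not. It could see the drawn structures and the bonds that change; it could see no number of the calculation. Here is the step as it was shown: `C[C@@H:8]1[C:2](=[O:9])[CH2:3][CH:4]=[C:5]1c1ccc(Br)cc1>>C/[CH:8]=[C:5](\c1ccc(Br)cc1)[CH:4]=[CH2:3].[C-:2]#[O+:9]`.

The step drawn here, read from left to right, is a cheletropic loss of carbon monoxide from a cyclic ketone to a diene.

Read the left side atom by atom. The ring has five members: C8, C2, C3, C4 and C5. C2 is the carbonyl carbon and bears O9. C8 carries a methyl group, C3 is a bare methylene, and C5 carries the bromophenyl ring. C5-C4 is the double bond of the ring. Two bonds break, C8-C2 and C3-C2, and C2 goes off with O9 as carbon monoxide. On the right side of the drawing, C8-C5 rises to a double bond, C4-C3 rises to a double bond, C2-O9 rises to a triple bond, and C5-C4 drops to a single bond. The result is a diene with the aryl ring on one of its central carbons.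

The forecaster reasoned from those substituents. The forecaster reasoned that the methyl group on C8 would let that carbon tolerate developing radical or cation-like character better than the bare methylene C3. It expected C8-C2 to be the more advanced bond at the transition state and the longer of the two, with C3-C2 lagging and shorter. The forecaster thought that the aryl ring would already gain some conjugation with the growing diene. It expected this and the methyl group to ease the climb. It reasoned that breaking two carbon-carbon bonds would still dominate the cost. The forecaster concluded that the transition state would be central, since both bonds should have to stretch a good deal for the carbonyl carbon to turn toward carbon monoxide.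

Now to the calculation, one bond at a time, starting on the methyl side. The calculation has C8-C2 measuring 1.54 Å at the reactant end of the path and then C8-C2 measuring 2.10 Å at the transition state. The forecast of 2.25 Å for C8-C2 was 0.15 Å too long, which counts as a hit.

On the methylene side, the optimised structures have C3-C2 measuring 1.53 Å at the reactant end of the path and then C3-C2 measuring 2.13 Å at the transition state. The forecast of 2.05 Å for C3-C2 was 0.08 Å too short, which counts as a hit. Setting the two side by side, C8-C2 at the transition state, 2.10 Å, and C3-C2, 2.13 Å, are about the same.

Lengths are one measure of the change. For a second measure, by bond order is meant the Wiberg bond order in the IAO basis, by charge the IAO charge, at B3LYP-D3(BJ)/def2-SVP. Between the two breaking bonds, the bond order of C8-C2 at the transition state, 0.41, and that of C3-C2, 0.40, are about the same. Around the ring, the bonds of the coming diene show a C8-C5 bond order of 1.34 at the transition state, a C4-C3 bond order of 1.43 and a C5-C4 bond order of 1.38. The departing carbonyl group has a C2-O9 bond order of 2.24. Its carbon, C2, carries 0.39 e on C2 at the reactant end of the path and then 0.20 e on C2 at the transition state.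

How far along is the transition state, then? C8-C2 stands at 57% of its change in bond order, and C3-C2 stands at 59% of its change in bond order. The two breaking bonds have made 58% of their change in bond order on average, with a synchronicity of 0.98 at the transition state. At the transition state, C3-C2 and C8-C2 are about equally far along. The blind forecast that the transition state would be central holds: the saddle point is central. The path has a single stage, and along the path C3-C2 and C8-C2 change together.

That leaves the energy. The level is ωB97M-V/def2-TZVP//B3LYP-D3(BJ)/def2-SVP in the gas phase and the energies are given in free energy (harmonic, 1 M), unless something else is named; a barrier is counted from the reactant at its lowest located minimum. For the overall step the calculation reports a reaction energy of 11.5 kcal/mol in free energy (harmonic, 1 M) between the separate, relaxed molecules of the two sides at ωB97M-V/def2-TZVP//B3LYP-D3(BJ)/def2-SVP in the gas phase. The climb to the transition state comes out as a 52.6 kcal/mol barrier in free energy (harmonic, 1 M) above the reactant at its lowest located minimum at ωB97M-V/def2-TZVP//B3LYP-D3(BJ)/def2-SVP in the gas phase. The blind forecast of 44.0 kcal/mol for the barrier in free energy (harmonic, 1 M) above the reactant at its lowest located minimum at ωB97M-V/def2-TZVP//B3LYP-D3(BJ)/def2-SVP in the gas phase was 8.6 kcal/mol too low.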